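How close can somebody who has only the structures come to the barrier and the transition state of this step?

Let us begin with what the forecaster could see, and what it could not. It had the reaction as drawn, `Fc1c(F)c(F)c([C:1]#[N+:5][S-:4])c(F)c1F.C[C:2]#[C:3]C(F)(F)F>>C[c:2]1[s:4][n:5][c:1](-c2c(F)c(F)c(F)c(F)c2F)[c:3]1C(F)(F)F`, with the labels on the reacting atoms, the list of bonds that change, the level and the medium. It had no number from the calculation: no energy, no length, no bond order. Now read the drawing with me, atom by atom.

The step drawn here, read from left to right, is a 1,3-dipolar cycloaddition of a nitrile sulfide to an alkyne.

Partner A is `Fc1c(F)c(F)c([C:1]#[N+:5][S-:4])c(F)c1F`, which bears C1, S4 and N5, and partner B is `C[C:2]#[C:3]C(F)(F)F`, which bears C2 and C3. In partner A the pentafluorophenyl ring is attached to C1, N5 stands in the middle of the chain, and S4 is its terminal atom. In partner B the methyl group is attached to C2 and the trifluoromethyl group to C3, with the triple bond between these two carbons. Following the labels across the arrow, C1-C3 and S4-C2 are the two bonds that form. The product on the right holds a five-membered ring made up of sulfur, nitrogen and three carbons. That is all the drawing offers, and here the reasoning starts.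

The forecaster reasoned that the large sulfur atom would make S4-C2 long even when complete. It expected S4-C2 at the transition state to be the longer of the two forming bonds, and it assumed that C1-C3 would be the shorter one. On the barrier it reasoned that the pentafluorophenyl group and the trifluoromethyl group would pull both partners in the same direction, and that this would partly spoil their match. It thought that the rigid triple bond of partner B would be costly to distort. It judged that a strongly exothermic closure of the ring would keep the transition state from being late, and it concluded that the saddle point should be central. From all of this it inferred a figure for the barrier above the complex of the two partners.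

Now to the calculation, and to the geometry before any energy. The optimised saddle point has a single imaginary frequency of 323i cm-1. Take the carbon-carbon contact to begin with. That structure has C1-C3 at 2.36 Å at the transition state. The forecast of 2.25 Å for C1-C3 is 0.11 Å shorter than the calculated value and counts as a hit. At the sulfur end of partner A, the same structure has S4-C2 at 2.69 Å. The forecast of 2.45 Å for S4-C2 is 0.24 Å shorter than the calculated value. The finished ring has C1-C3 at 1.44 Å at the product end of the path and S4-C2 at 1.73 Å.

Now the bonds themselves. Charges are IAO charges and bond orders are Wiberg bond orders in the IAO basis, at B3LYP-D3(BJ)/def2-SVP. How far has each bond come? The bond order of C1-C3 at the transition state, 0.20, and that of S4-C2, 0.23, are about the same. Beside these forming bonds stand a bond order of 2.18 for C1-N5 at the transition state and a bond order of 2.51 for C3-C2. C1-C3 stands at 16% of its change in bond order, and S4-C2 stands at 19% of its change in bond order. The two forming bonds have made 18% of their change in bond order on average. S4-C2 and C1-C3 are about equally far along at the transition state. As for where the saddle point stands on the path, the blind forecast that the transition state would be central does not hold: the saddle point is early. The path runs in two stages through a single transition state, with no minimum between them. Of the stretching of the two forming bonds in the imaginary mode, C1-C3 makes up 71%.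

What about the charge? Partner A has given up 0.09 e of charge at the transition state, and partner B has taken up 0.09 e of charge at the transition state. At the sulfur end, the path starts with S4 with a charge of -0.06 e at the reactant end of the path and arrives at S4 with a charge of 0.06 e at the transition state. The carbon that bears the trifluoromethyl group shows C3 with a charge of -0.15 e at the reactant end of the path, and then C3 with a charge of -0.19 e at the transition state.

That leaves the energies of the path. Barriers are counted from the complex of the two partners; unless something else is named they are given in electronic energy, in the gas phase, at ωB97M-V/def2-TZVP//B3LYP-D3(BJ)/def2-SVP. The whole step comes with a -82.2 kcal/mol reaction energy in electronic energy between the minima at the two ends of the path at ωB97M-V/def2-TZVP//B3LYP-D3(BJ)/def2-SVP in the gas phase. Now the climb to the saddle point.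

With the saddle point and the minima on both sides kept as optimised at B3LYP-D3(BJ)/def2-SVP, the barrier in electronic energy above the complex of the two partners in the gas phase comes to 15.2 kcal/mol at B3LYP-D3(BJ)/def2-SVP, 15.2 kcal/mol at B3LYP-D3(BJ)/6-31G(d), 17.2 kcal/mol at M06-2X/6-311+G(d,p), 17.2 kcal/mol at M06-2X/6-31G(d) and 15.8 kcal/mol at ωB97M-V/def2-TZVP. The blind forecast of 19.0 kcal/mol for the barrier in electronic energy above the complex of the two partners at ωB97M-V/def2-TZVP//B3LYP-D3(BJ)/def2-SVP in the gas phase lies 3.2 kcal/mol over the calculated value.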